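`Clc1ccc([C@@:10]23[CH:4]=[CH:1][C@@H:2]([CH:7]=[CH:6]2)[CH2:3][CH2:8]3)cc1>>Clc1ccc(-[c:10]2[cH:4][cH:1][cH:2][cH:7][cH:6]2)cc1.[CH2:3]=[CH2:8]`

`c1coc([C@@:10]23[CH:4]=[CH:1][C@@H:2]([CH:7]=[CH:6]2)[CH2:3][CH2:8]3)c1>>c1coc(-[c:10]2[cH:4][cH:1][cH:2][cH:7][cH:6]2)c1.[CH2:3]=[CH2:8]`

Read from left to right, both reactions drawn here are of one class: each is a retro-Diels-Alder loss of an alkene from a bicyclooctadiene to an arene.

The single change between the two structures is the group on C10: the 4-chlorophenyl member carries a 4-chlorophenyl group there, the 2-furyl member a 2-furyl group. The rest of the drawing is common to both. The 4-chlorophenyl group is a six-membered carbon ring with chlorine at the position opposite its point of attachment. The 2-furyl group is a five-membered ring of four carbons and one oxygen, attached through a carbon next to the oxygen. Each reactant has two bridgehead carbons, C10 and C2, joined by three bridges of two carbons each: C4 and C1, doubly bonded; C6 and C7, doubly bonded; C8 and C3, singly bonded. C2 carries a hydrogen. In both reactions the bonds C10-C8 and C2-C3 break. As drawn, no new bond joins two separate atoms. C3-C8 rises to a double bond, and these two carbons leave as ethene. The atoms C10, C4, C1, C2, C7 and C6 remain as a benzene ring, which is the second product and still bears the changed group on C10. That group therefore stands directly on an atom that loses a bond, and the bonds within the group are drawn alike on both sides.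

The two barriers have one kind of zero: the reactant at its lowest located minimum; the numbers compared are electronic energies in the gas phase; a gap is called only where it is larger than 1.0 kcal/mol; both levels are asked on one set of geometries, optimised at B3LYP-D3(BJ)/def2-SVP.

The barriers at B3LYP/def2-SVP are 27.2 kcal/mol for the 4-chlorophenyl member and 25.6 kcal/mol for the 2-furyl member; the gap is 1.6 kcal/mol, and the lower barrier is the 2-furyl member's.

For the 4-chlorophenyl member the barrier at B3LYP-D3(BJ)/def2-SVP is 26.4 kcal/mol, for the 2-furyl member it is 24.7 kcal/mol: the two lie 1.7 kcal/mol apart, and the 2-furyl member has the lower barrier.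

Going from B3LYP/def2-SVP to B3LYP-D3(BJ)/def2-SVP, the barrier of the 4-chlorophenyl member moves by -0.8 kcal/mol, that of the 2-furyl member by -0.9 kcal/mol; with its sign, as the 2-furyl member's barrier less the 4-chlorophenyl member's, the gap reads -1.6 kcal/mol and then -1.7 kcal/mol: a move of 0.1 kcal/mol.

Across 86 counted pairs of 83 reactions in this class, a gap moves by 0.1 kcal/mol in the median where a barrier moves by 1.1 kcal/mol (sizes alone), and by 0.3 kcal/mol or less in eight pairs of ten; where the gap is called at B3LYP/def2-SVP, in 36 pairs, the order holds at B3LYP-D3(BJ)/def2-SVP in 35, turns in none and is too close to call in 1; this pair is one of those counted.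

As for a further pair of this class, carry the gap over from B3LYP/def2-SVP to B3LYP-D3(BJ)/def2-SVP unchanged and allow 0.3 kcal/mol, which covers eight cases of ten; a barrier by itself moves by 1.1 kcal/mol in the median, at least twice as far as a gap (0.1 kcal/mol); these numbers leave aside how near either level comes to the truth.

Worked on this pair: a move of 0.1 kcal/mol, within the 0.3 kcal/mol that eight of ten keep; the pair's order holds: the 2-furyl member has the lower barrier at B3LYP/def2-SVP and at B3LYP-D3(BJ)/def2-SVP.

How often such an estimate holds was counted on some computed cases of the class; for further cases it may hold less often.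

The barriers are better taken from ωB97M-V/def2-TZVP, which on the same geometries gives 33.8 kcal/mol for the 4-chlorophenyl member and 32.6 kcal/mol for the 2-furyl member.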